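`CC[C:9](C)=[N+:6]=[N-:5].CO[C:3]#[C:7]C`

Notes to self on this step, written so I can rebuild it from the drawings alone.

Start with the groups. C9, the carbon of the diazo unit, carries a methyl group and an ethyl group and has no hydrogen. Bonded to it is N6, formally positive, and beyond that the terminal N5, formally negative. In the other molecule, each carbon of the triple bond has one group: C3 bears a methoxy group, joined through its oxygen, and C7 bears a methyl group. Neither of these two carbons has a hydrogen either. The step as drawn: `CC[C:9](C)=[N+:6]=[N-:5].CO[C:3]#[C:7]C>>CC[C@@:9]1(C)[N:6]=[N:5][C:7](C)=[C:3]1OC`

As drawn, from left to right, this step is a 1,3-dipolar cycloaddition of a diazo compound to an alkyne.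

Now read the right side against the left. Two new bonds appear: C9-C3 and N5-C7. The product holds a ring of five atoms. Going round it: C9, N6, N5, C7, C3, and back to C9. C9-N6 drops to a single bond. C3-C7, triple on the left, is drawn as a double bond on the right, with the methoxy group still on C3 and the methyl group still on C7. The formal charges on N6 and N5 are gone from the drawing of the product. C9 now has four different neighbours: the methyl group, the ethyl group, N6 and C3. It is drawn as a stereocentre.

What the drawings leave open: Where on the path does the transition state lie? How high is it? How many stages does the path have? Do C9-C3 and N5-C7 change together or one after the other? And how much energy separates the two ends of the path?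

Conventions, for when I come back to this: energies are given in electronic energy at B3LYP-D3(BJ)/def2-SVP in the gas phase, unless something else is named, and a barrier is counted from the complex of the two partners. Also, charges are IAO charges and bond orders are Wiberg bond orders in the IAO basis.

On to the path. The atoms to keep in view are C9 and C3 on one side, N5 and C7 on the other. 24% into the stretch of the path in which the bonds change, the electronic energy at B3LYP-D3(BJ)/def2-SVP in the gas phase stands at 14.1 kcal/mol above the complex of the two partners; C9-C3 is 2.28 Å long (bond order 0.22), N5-C7 is 2.49 Å long (0.16).

Next, the saddle point itself. Where does it sit on that stretch? The transition state comes at 28% of the stretch of the path in which the bonds change. Judged by how far the bond changes have come, the transition state is early.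

And its height? The calculation gives a barrier of 14.3 kcal/mol in electronic energy above the complex of the two partners at B3LYP-D3(BJ)/def2-SVP in the gas phase. It also has a barrier of 15.3 kcal/mol in electronic energy above the complex of the two partners at ωB97M-V/def2-TZVP//B3LYP-D3(BJ)/def2-SVP in the gas phase.

How many stages, then? The path runs in one stage.

That leaves the question of the two new bonds: together, or one after the other? C9-C3 is half changed at 42% of the stretch of the path in which the bonds change, and N5-C7 is half changed at 56% of that stretch.

Past the saddle point, read the same two pairs of atoms once more. 77% into the stretch of the path in which the bonds change, the electronic energy at B3LYP-D3(BJ)/def2-SVP in the gas phase stands at 23.3 kcal/mol below the complex of the two partners; C9-C3 is 1.66 Å long (bond order 0.88), N5-C7 is 1.87 Å long (0.77).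

The point at 77% of that stretch is not the path's end: its energy stands 34.6 kcal/mol above the minimum at the product end of the path. The step has a reaction energy of -57.9 kcal/mol in electronic energy between the minima at the two ends of the path at B3LYP-D3(BJ)/def2-SVP in the gas phase.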